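Notes to self, on what "the barrier" means for this one saddle point. Start with the drawing: `CCS[C:4](=O)[O:6]/[C:9](C)=[CH:5]\[C:8](CC)=[O:2]>>CCS[C:4](=O)[O:2]/[C:8](CC)=[CH:5]\[C:9](C)=[O:6]`. C4 carries the ethylthio group and a doubly bonded oxygen, and it is singly bonded to O6. O6 is bonded to C9, which also bears a methyl group and is double-bonded to C5. C5 is joined to C8, which bears an ethyl group and the doubly bonded O2. Comparing the two sides, O2-C4 forms and O6-C4 breaks. C8-C5 rises to a double bond, and so does C9-O6. O2-C8 drops to a single bond, and so does C5-C9.

As drawn, from left to right, this step is a 1,5-shift of an acyl group between the two oxygens of an enol ester of a 1,3-dicarbonyl compound.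

Open questions: how high is the barrier, in which kind of energy is that number given, and from which starting point is it counted?

The convention for these notes: the level is ωB97M-V/def2-TZVP//B3LYP-D3(BJ)/def2-SVP in the gas phase and the energies are given in electronic energy, unless something else is named; a barrier is counted from the reactant at its lowest located minimum. The calculation gives this step a 19.1 kcal/mol barrier in electronic energy above the reactant at its lowest located minimum at ωB97M-V/def2-TZVP//B3LYP-D3(BJ)/def2-SVP in the gas phase.

Now I go through the kinds of energy, one at a time. Zero-point energy is the vibrational energy that a molecule retains even in its lowest vibrational state. Adding that term, the computed step has an 18.4 kcal/mol barrier in electronic energy with zero-point energy above the reactant at its lowest located minimum at ωB97M-V/def2-TZVP//B3LYP-D3(BJ)/def2-SVP in the gas phase. For the geometry level alone, going from electronic energy to electronic energy with zero-point energy at B3LYP-D3(BJ)/def2-SVP in the gas phase moves the barrier, counted from the reactant at its lowest located minimum, by 0.7 kcal/mol, which counts as about the same.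

Enthalpy is next, and here the step has an 18.1 kcal/mol barrier in enthalpy above the reactant at its lowest located minimum at ωB97M-V/def2-TZVP//B3LYP-D3(BJ)/def2-SVP in the gas phase. Free energy comes after that, where the saddle point stands at an 18.4 kcal/mol barrier in free energy (harmonic, 1 atm) above the reactant at its lowest located minimum at ωB97M-V/def2-TZVP//B3LYP-D3(BJ)/def2-SVP in the gas phase. The low modes are the next switch, and the Grimme treatment gives an 18.6 kcal/mol barrier in free energy (low modes after Grimme, 1 atm) above the reactant at its lowest located minimum at ωB97M-V/def2-TZVP//B3LYP-D3(BJ)/def2-SVP in the gas phase.

The standard state is the final switch on the list. With the harmonic treatment, the step has an 18.4 kcal/mol barrier in free energy (harmonic, 1 M) above the reactant at its lowest located minimum at ωB97M-V/def2-TZVP//B3LYP-D3(BJ)/def2-SVP in the gas phase. With the Grimme treatment, it has an 18.6 kcal/mol barrier in free energy (low modes after Grimme, 1 M) above the reactant at its lowest located minimum at ωB97M-V/def2-TZVP//B3LYP-D3(BJ)/def2-SVP in the gas phase.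

Then the starting point: where does the count begin? So far every count has begun at the zero named in the convention. The minimum at the reactant end of the path is a starting point of its own, and from there the calculation gives an 18.7 kcal/mol barrier in electronic energy above the minimum at the reactant end of the path at ωB97M-V/def2-TZVP//B3LYP-D3(BJ)/def2-SVP in the gas phase.

Where does the step lead?

The step has a reaction energy of -0.3 kcal/mol in electronic energy between the minima at the two ends of the path at B3LYP-D3(BJ)/def2-SVP in the gas phase.

It has a reaction energy of -0.1 kcal/mol in electronic energy between the minima at the two ends of the path at ωB97M-V/def2-TZVP//B3LYP-D3(BJ)/def2-SVP in the gas phase.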